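`CO[B:1](OC)[CH2:8]/[CH:5]=[CH:4]/c1ccccn1`

Note for later, read the drawing before touching any energy. B1 carries two methoxy groups and is bonded to C8, the methylene end of a three-carbon chain. C5 is the middle carbon of that chain. C4, at the far end, bears a pyridine ring, attached through the ring carbon next to the nitrogen, and the double bond lies between C5 and C4. The step as drawn is `CO[B:1](OC)[CH2:8]/[CH:5]=[CH:4]/c1ccccn1>>CO[B:1](OC)[C@H:4](c1ccccn1)[CH:5]=[CH2:8]`.

The step drawn here, read from left to right, is a 1,3-borotropic shift of an allylboron compound.

Comparing the two sides: B1-C4 forms and B1-C8 breaks, so boron changes ends of the chain. C8-C5 rises to a double bond and C5-C4 drops to a single bond. C8 is a methylene in both structures, now the terminal one of a vinyl group. C4 is a carbon with one hydrogen in both structures, but on the right it holds boron, the pyridine ring, the vinyl group and that hydrogen, four different groups.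

Open questions. How high is the saddle point that boron has to pass on its way from C8 to C4? What separates the two sides? And what number does each level attach to these same structures?

The saddle point and the minima on both sides were optimised at B3LYP-D3(BJ)/def2-SVP, and every other level here is a single point on those geometries. The level is B3LYP-D3(BJ)/def2-SVP in the gas phase and the energies are given in electronic energy, unless something else is named; a barrier is counted from the reactant at its lowest located minimum. The calculation gives a 39.6 kcal/mol barrier in electronic energy above the reactant at its lowest located minimum at B3LYP-D3(BJ)/def2-SVP in the gas phase. Between the two sides lies a reaction energy of 4.3 kcal/mol in electronic energy between the separate, relaxed molecules of the two sides at B3LYP-D3(BJ)/def2-SVP in the gas phase.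

Now the single points, one level at a time. What does B3LYP/6-31G(d) give? Here the saddle point stands at a 43.5 kcal/mol barrier in electronic energy above the reactant at its lowest located minimum at B3LYP/6-31G(d)//B3LYP-D3(BJ)/def2-SVP in the gas phase. For the two sides there is a reaction energy of 6.8 kcal/mol in electronic energy between the separate, relaxed molecules of the two sides at B3LYP/6-31G(d)//B3LYP-D3(BJ)/def2-SVP in the gas phase. In electronic energy in the gas phase, the change from B3LYP-D3(BJ)/def2-SVP to B3LYP/6-31G(d)//B3LYP-D3(BJ)/def2-SVP raises the barrier, counted from the reactant at its lowest located minimum, by 3.9 kcal/mol.

What about B3LYP-D3(BJ)/def2-TZVP, where only the basis set differs from the level of the geometries? This single point has a 42.2 kcal/mol barrier in electronic energy above the reactant at its lowest located minimum at B3LYP-D3(BJ)/def2-TZVP//B3LYP-D3(BJ)/def2-SVP in the gas phase. The two sides come out with a reaction energy of 4.9 kcal/mol in electronic energy between the separate, relaxed molecules of the two sides at B3LYP-D3(BJ)/def2-TZVP//B3LYP-D3(BJ)/def2-SVP in the gas phase. In electronic energy in the gas phase, the change from B3LYP-D3(BJ)/def2-SVP to B3LYP-D3(BJ)/def2-TZVP//B3LYP-D3(BJ)/def2-SVP raises the barrier, counted from the reactant at its lowest located minimum, by 2.5 kcal/mol.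

Last, a different functional on the same structures: what of M06-2X/def2-TZVP? The saddle point now comes with a 37.4 kcal/mol barrier in electronic energy above the reactant at its lowest located minimum at M06-2X/def2-TZVP//B3LYP-D3(BJ)/def2-SVP in the gas phase. For the two sides the entry is a reaction energy of 4.0 kcal/mol in electronic energy between the separate, relaxed molecules of the two sides at M06-2X/def2-TZVP//B3LYP-D3(BJ)/def2-SVP in the gas phase. In electronic energy in the gas phase, the change from B3LYP-D3(BJ)/def2-SVP to M06-2X/def2-TZVP//B3LYP-D3(BJ)/def2-SVP lowers the barrier, counted from the reactant at its lowest located minimum, by 2.2 kcal/mol.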